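As drawn, the step `C[C:7](C(=[OH+])/[CH:6]=[CH:2]/C)=[CH2:5]>>C[C+:7]1C(O)=[CH:6][C@H:2](C)[CH2:5]1` starts from a cation in which a methyl group sits on C7 and a second methyl group on C2, while C5 is a bare methylene end and C6 carries one hydrogen. The step drawn here, read from left to right, is a Nazarov cyclisation. The reactant `[CH2:5]=[C:7](C)C(=[OH+])/[CH:6]=[CH:2]/C` is a protonated divinyl ketone of seven carbons and one oxygen. At its centre stands an unlabelled carbonyl carbon, whose oxygen bears a hydrogen and the formal positive charge. That carbon is bonded to C7 on one side and to C6 on the other. Two carbon-carbon double bonds flank it: C7 is doubly bonded to the methylene C5, and C6 is doubly bonded to C2, which carries one hydrogen besides its methyl group. The second of these double bonds is drawn trans, with the carbonyl carbon and the methyl group on opposite sides. The reactant holds no ring. The two ends of its five-carbon chain, C5 and C2, are the atoms that become joined. C5-C2 forms as the one new sigma bond. C5-C7 drops to a single bond, and C6-C2 drops to a single bond. The product `C[C+:7]1[CH2:5][C@@H:2](C)[CH:6]=C1O` holds a new five-membered ring of C7, C5, C2, C6 and the former carbonyl carbon, which now bears a hydroxyl group and a ring double bond to C6. The formal positive charge stands on C7, which keeps its methyl group, and C2 is a stereocentre with its hydrogen and methyl group. The geometries come from B3LYP-D3(BJ)/def2-SVP; the barriers, electronic energies in the gas phase, count from the reactant at its lowest located minimum. At B3LYP-D3(BJ)/def2-SVP this step's barrier is 18.2 kcal/mol, at B3LYP-D3(BJ)/def2-TZVP 18.0 kcal/mol: a move by -0.2 kcal/mol. For that change the class's median is -0.4 kcal/mol over 133 steps computed alike; eight of ten lie between -1.4 kcal/mol and +0.2 kcal/mol; this step lies inside that span. Between B3LYP-D3(BJ)/def2-SVP and B3LYP-D3(BJ)/def2-TZVP the class's median move is small, -0.4 kcal/mol: on a next step of this class computed alike it is the allowance that counts: 1.0 kcal/mol around the barrier at B3LYP-D3(BJ)/def2-SVP with the median added, as in eight of ten or more of these steps. This step's own sum, 17.8 kcal/mol, misses its barrier at B3LYP-D3(BJ)/def2-TZVP by 0.2 kcal/mol: within the allowance; without the median added the miss is 0.2 kcal/mol; this step is itself among the 133 steps counted.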